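Here is what we have on the board: `O=[N+]([O-])c1cc[c:6](-[c:9]2[n:4][o:3][c:7](=O)[o:2]2)cn1>>O=[C:7]=[O:3].O=[N+]([O-])c1cc[c:6]([N:4]=[C:9]=[O:2])cn1` C9 sits in a five-membered ring with N4, O3, C7 and O2, and it carries a six-membered aromatic ring through C6. That six-membered ring has one ring nitrogen, and a nitro group stands on the carbon next to that nitrogen. Inside the five-membered ring, C7 also bears a carbonyl oxygen, O3 links C7 to N4, and O2 links C7 to C9. On the right-hand side, C7 and O3 have left as carbon dioxide, and N4 stands on C6 with C9 and O2 attached.

As drawn, from left to right, this step is a loss of carbon dioxide from a dioxazolone to an isocyanate (the Lossen type).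

Reading the two sides against each other, C6-N4 forms, while C6-C9, N4-O3 and C7-O2 break. So the ring on C6 changes its neighbour from C9 to N4. Does C6 reach N4 as N4-O3 opens, or does the five-membered ring open before C6 moves? How high is the saddle point for this change? And when we quote its height, where do we start the count, and with which method?

Any number needs its terms: the level is ωB97M-V/def2-TZVP//B3LYP-D3(BJ)/def2-SVP in the gas phase and the energies are given in electronic energy, unless something else is named; a barrier is counted from the reactant at its lowest located minimum. For this saddle point the calculation finds a barrier of 44.7 kcal/mol in electronic energy above the reactant at its lowest located minimum at ωB97M-V/def2-TZVP//B3LYP-D3(BJ)/def2-SVP in the gas phase.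

Where else can the count begin? The path has a reactant end of its own, and the minimum there is a second starting point. From that point we write down a barrier of 44.7 kcal/mol in electronic energy above the minimum at the reactant end of the path at ωB97M-V/def2-TZVP//B3LYP-D3(BJ)/def2-SVP in the gas phase.

Now we keep the geometries and change the method. With the saddle point and the minima on both sides kept as optimised at B3LYP-D3(BJ)/def2-SVP, the barrier in electronic energy above the reactant at its lowest located minimum in the gas phase comes to 42.4 kcal/mol at B3LYP-D3(BJ)/def2-SVP, 41.9 kcal/mol at B3LYP-D3(BJ)/6-31G(d), 50.2 kcal/mol at PBE0-D3(BJ)/def2-SVP, 45.5 kcal/mol at ωB97X-D/def2-TZVP and 44.7 kcal/mol at ωB97M-V/def2-TZVP.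

We take the entries one at a time: set against B3LYP-D3(BJ)/def2-SVP, B3LYP-D3(BJ)/6-31G(d)//B3LYP-D3(BJ)/def2-SVP moves the barrier, counted from the reactant at its lowest located minimum, by 0.5 kcal/mol, which counts as about the same, both in electronic energy in the gas phase. Next, set against B3LYP-D3(BJ)/def2-SVP, PBE0-D3(BJ)/def2-SVP//B3LYP-D3(BJ)/def2-SVP raises the barrier, counted from the reactant at its lowest located minimum, by 7.8 kcal/mol, both in electronic energy in the gas phase. And for the remaining shift on the board, set against B3LYP-D3(BJ)/def2-SVP, ωB97X-D/def2-TZVP//B3LYP-D3(BJ)/def2-SVP raises the barrier, counted from the reactant at its lowest located minimum, by 3.1 kcal/mol, both in electronic energy in the gas phase.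

Where does the step lead? The step carries a -43.4 kcal/mol reaction energy in electronic energy between the minima at the two ends of the path at ωB97M-V/def2-TZVP//B3LYP-D3(BJ)/def2-SVP in the gas phase. The path also has a -48.8 kcal/mol reaction energy in electronic energy between the minima at the two ends of the path at B3LYP-D3(BJ)/def2-SVP in the gas phase.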